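Which groups sit on or next to the reacting atoms of `C[C:9]#[N+:5][N-:1]/[C:2](C)=[N:3]/c1ccncc1>>C[c:9]1[n:5][n:1][c:2](C)[n:3]1-c1ccncc1`? C9 and C2 each carry a methyl group, and N3 carries a pyridine ring, joined through the carbon para to the ring nitrogen.

As drawn, from left to right, this step is a ring closure of an N-imidoyl nitrile imine to a 4H-1,2,4-triazole.

How is the reactant built? Its open chain runs from C9 through N5, N1 and C2 to N3. N5 bears a formal plus charge and N1 a formal minus charge, whereas the product is drawn uncharged.

Which bond is new? C9-N3 forms and joins the two ends of that chain. The product's five-membered ring consists of C9, N5, N1, C2 and N3.

What becomes of the bonds inside the chain? N1-C2 rises to a double bond. C2-N3 drops to a single bond. C9-N5 is drawn triple in the reactant and double in the product.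

What surrounds N3 in the product? It has three single bonds, to C9, to C2 and to the pyridine carbon.

The geometries are those optimised in the gas phase, and a solvent model enters by single-point energies on them; the barriers told here are electronic energies, all at B3LYP-D3(BJ)/def2-SVP; as its zero a barrier has the reactant at its lowest located minimum. This step has a barrier of 5.5 kcal/mol in the gas phase and one of 6.4 kcal/mol in a conductor-like polarizable continuum model of acetonitrile; the shift with the change of medium is +0.9 kcal/mol. Across the 44 steps counted in this class, eight of ten shifts lie from +0.3 kcal/mol to +1.4 kcal/mol, around a median of +0.9 kcal/mol; this step, itself counted, lies within that span. For a further step that belongs to this class, the barrier in the gas phase plus 0.9 kcal/mol serves as the estimate of the one in the conductor-like model of acetonitrile, the margin being 0.6 kcal/mol (so far does the span reach from its median); the margin tells how well the one medium's barrier can stand in for the other's, nothing on the continuum model's accuracy; more than half of the median shift is margin here (0.6 kcal/mol of 0.9 kcal/mol): the direction carries to a further step, the size much less so. For the step at hand, 5.5 kcal/mol plus 0.9 kcal/mol gives 6.4 kcal/mol, the very value computed in the conductor-like model of acetonitrile, to the tenth; the barrier in the gas phase, left as it is, lies 0.9 kcal/mol from the value computed in the conductor-like model of acetonitrile.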